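`C=C/[CH:6]=[N+:7](/C)[O-:8].COC[C:3]#[CH:1]`

The ring to watch in this step is the one the reacting atoms form at the transition state: five atoms, C6, N7 and O8 from one partner, C3 and C1 from the other. The reaction as drawn is `C=C/[CH:6]=[N+:7](/C)[O-:8].COC[C:3]#[CH:1]>>C=C[C@H:6]1[N:7](C)[O:8][C:3](COC)=[CH:1]1`. The left partner is a nitrone. C6 carries one hydrogen and a vinyl group and is double-bonded to N7; N7 carries a methyl group and a formal plus charge; O8 is bonded to N7 and carries a formal minus charge. The right partner is a terminal alkyne: C1 carries the hydrogen, C3 carries the methoxymethyl group, and a triple bond joins the two. So the nitrone brings a chain of three atoms with C6 and O8 at its ends, and the alkyne brings two carbons to bridge those ends.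

Reading across the arrow, two bonds form. C6-C1 is a new carbon-carbon bond and O8-C3 is a new carbon-oxygen bond. The oxygen therefore ends up on the carbon with the methoxymethyl group, and the terminal carbon ends up on C6. C6-N7 drops to a single bond, and C1-C3 drops to a double bond. The product is a five-membered ring running C6, N7, O8, C3, C1 and back to C6, with no formal charges as drawn. C1 keeps its hydrogen and N7 keeps its methyl group. The vinyl group comes through untouched, and C6 is now a stereocentre, bonded to that vinyl group, a hydrogen, N7 and C1. What does it cost to bring C6 and O8 onto the two alkyne carbons?

No structure was relaxed in a solvent: each number there rests on single points at the gas-phase geometries and is set against the gas phase; energies are electronic, at B3LYP-D3(BJ)/def2-SVP, the barrier counted from the complex of the two partners; 0.5 kcal/mol or less counts as about the same. For this cycloaddition the calculation gives a barrier of 16.1 kcal/mol in the gas phase. The methoxymethyl group stands on C3 on both sides of the arrow. Acetonitrile raises the barrier by 2.0 kcal/mol in the conductor-like model and raises it by 1.8 kcal/mol in SMD. The ether oxygen of that group takes no part in the bond changes as drawn. Toluene raises the barrier by 1.1 kcal/mol in the conductor-like model and raises it by 0.9 kcal/mol in SMD. Acetonitrile leaves the barrier 0.9 kcal/mol above where toluene leaves it, both in the conductor-like model. Charges are IAO charges. The labelled atoms are C6, N7 and O8 of the nitrone and C3 and C1 of the alkyne; at them C6-C1 and O8-C3 form, C6-N7 drops to a single bond and C1-C3 drops to a double bond. Signs aside, the labelled atoms bear 0.24 e less charge at the transition state than at the reactant end of the path. In every 100 steps computed alike whose labelled atoms bear over 0.10 e less charge, signs aside, at the transition state, acetonitrile in the conductor-like model lowers the barrier in 31, raises it in 33 and leaves it about the same in 36: this step belongs to the 33 with the higher barrier; in SMD acetonitrile raises this step's barrier.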